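Start with what the drawing itself shows, and trust nothing else yet. The starting ether is `COc1cccc(/[CH:2]=[CH:9]/[CH2:5][O:3][CH:1]=[CH2:6])c1`. What sits on the reacting atoms? C2 carries a benzene ring, and that ring has a methoxy group at the position meta to C2. C2 is double-bonded to C9, and C9 is joined to the methylene carbon C5. C5 is bonded to O3, and O3 carries the vinyl group made of C1 and the terminal methylene carbon C6. Along this chain of six atoms, the aryl ring on C2 is the one group beyond hydrogen.

What has to change? The drawn reaction answers that: `COc1cccc(/[CH:2]=[CH:9]/[CH2:5][O:3][CH:1]=[CH2:6])c1>>COc1cccc([C@@H:2]([CH2:6][CH:1]=[O:3])[CH:9]=[CH2:5])c1`. C6-C2 forms and O3-C5 breaks. C1-O3 rises to a double bond, and C5-C9 rises to a double bond. C6-C1 drops to a single bond, and C9-C2 drops to a single bond. The product `[CH2:5]=[CH:9][C@H:2]([CH2:6][CH:1]=[O:3])c1cccc(OC)c1` is an aldehyde in which C2 holds the aryl ring and a vinyl group.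

Where, then, is the fork, if both paths make and break the same bonds? It lies in shape alone. The reacting atoms C1, O3, C5, C9, C2 and C6 form a ring of six atoms at the saddle point. On one path they lie roughly as in the chair form of cyclohexane, on the other roughly as in the boat form. These are the chair path and the boat path, and both lead to the same drawn product.

What should the two shapes do to the barrier? The forecaster reasoned that the chair would stay staggered around the forming and breaking bonds. It reasoned that the boat would force the vinyl ether fragment to eclipse the allyl fragment. The forecaster judged that the remote methoxy group would have the same influence on both transition states. It thought that the aryl ring would act alike in both geometries. The forecaster expected that the chair path would have the lower barrier. It guessed a figure for the gap as well.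

Energies are given in electronic energy at ωB97M-V/def2-TZVP//B3LYP-D3(BJ)/def2-SVP in the gas phase and a barrier is counted from the reactant at its lowest located minimum, unless something else is named. The blind forecast that the chair path would have the lower barrier holds: the barrier in electronic energy above the reactant at its lowest located minimum at ωB97M-V/def2-TZVP//B3LYP-D3(BJ)/def2-SVP in the gas phase on the boat path, 37.5 kcal/mol, is higher than that on the chair path, 33.2 kcal/mol. On the size of the gap, the blind forecast of 4.0 kcal/mol for the gap by which the chair path would lie below the other, both barriers taken in electronic energy above the reactant at its lowest located minimum at ωB97M-V/def2-TZVP//B3LYP-D3(BJ)/def2-SVP in the gas phase, came out 0.3 kcal/mol too small, which counts as a hit. What does the difference come to, stated directly? The barrier in electronic energy above the reactant at its lowest located minimum at ωB97M-V/def2-TZVP//B3LYP-D3(BJ)/def2-SVP in the gas phase of the chair path lies 4.3 kcal/mol below that of the boat path, and the chair path is favoured over the boat path, of the paths computed.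

Does the end point differ between the two paths? The reaction energy in electronic energy between the reactant and the product, each at its lowest located minimum at ωB97M-V/def2-TZVP//B3LYP-D3(BJ)/def2-SVP in the gas phase on the boat path, -13.9 kcal/mol, and that on the chair path, -13.9 kcal/mol, are about the same.

Next come the saddle points themselves, and they need a measure: by bond order is meant the Wiberg bond order in the IAO basis, by charge the IAO charge, at B3LYP-D3(BJ)/def2-SVP. Where on the path does each one stand? The transition state is central in both paths. Which of the two drawn changes has gone further at each? Take the chair: at the chair transition state, C6-C2 is less advanced than O3-C5. Now the boat: at the boat transition state, O3-C5 is further along than C6-C2. How evenly do the two bonds move? The synchronicity at the chair transition state, 0.67, is larger than that at the boat transition state, 0.59.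

What do the two saddle points share? The two paths are about the same in the mean share of their change in bond order that the two forming and breaking bonds have made, the charge on O3, the charge on C5 and the charge on C2, all at the transition state. One atom is still open, the vinyl end C6. The two saddle points show C6 with a charge of -0.32 e at the chair transition state and C6 with a charge of -0.34 e at the boat transition state.

A sceptic has one question left: does the order hang on the method? The barrier in electronic energy above the reactant at its lowest located minimum at B3LYP-D3(BJ)/def2-SVP in the gas phase on the chair path, 28.0 kcal/mol, is lower than that on the boat path, 31.1 kcal/mol.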